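`COC(=O)[C:5]1=[C:2](C(F)(F)F)[N:9](C)[C:1](=[O:6])[C:8]1=O>>COC(=O)[C:5](/[C:2](C(F)(F)F)=[N:9]/C)=[C:8]=O.[C-:1]#[O+:6]`

`COC(=O)[C:5]1=[C:2](C2OCCO2)[N:9](C)[C:1](=[O:6])[C:8]1=O>>COC(=O)[C:5](/[C:2](C1OCCO1)=[N:9]/C)=[C:8]=O.[C-:1]#[O+:6]`

Each of the two reactions drawn here, read from left to right, is a loss of carbon monoxide from a pyrrole-2,3-dione to an imidoylketene.

The trifluoromethyl member and the 1,3-dioxolan-2-yl member share the same core and the same bond changes, so I only need to write those down once. Each reactant is a five-membered ring of one nitrogen and four carbons. Going round it: N9 carries a methyl group, C1 is a carbonyl carbon bearing O6, C8 is a second carbonyl carbon, C5 carries the methyl ester, and C2 links C5 back to N9. C5 and C2 are joined by the ring's double bond.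

Two bonds break, N9-C1 and C1-C8, and no new bond forms between atoms that started apart. C1 leaves the ring with O6 as carbon monoxide; C1-O6 is drawn double in the reactant and triple in the product. In the remaining fragment, N9-C2 rises to a double bond, C8-C5 rises to a double bond, and C5-C2 drops to a single bond. The ring is gone: the second product is an open-chain imidoylketene, with C8 as the central ketene carbon, C5 bearing the ester, and a methyl-substituted imine at C2 and N9.

The one change is the group on C2: trifluoromethyl in one member, 1,3-dioxolan-2-yl in the other. The latter is a five-membered ring of three carbons and two oxygens, attached through the carbon between the oxygens. Either group sits directly on C2, whose bonds to N9 and C5 both change order, and next to N9, one end of the breaking N9-C1. It stays on C2 in the product.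

The energies in both media rest on the geometries optimised in the gas phase; gaps of 1.0 kcal/mol or less are left uncalled; every barrier below is an electronic energy at B3LYP-D3(BJ)/def2-SVP; both members' barriers are counted from the reactant at its lowest located minimum.

The trifluoromethyl member comes to a barrier of 43.3 kcal/mol in the gas phase, the 1,3-dioxolan-2-yl member to one of 48.0 kcal/mol; the trifluoromethyl member's is the lower by 4.7 kcal/mol.

For the trifluoromethyl member the barrier in a conductor-like polarizable continuum model of acetonitrile is 47.0 kcal/mol, for the 1,3-dioxolan-2-yl member it is 53.3 kcal/mol; the trifluoromethyl member's is the lower by 6.3 kcal/mol.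

The barriers move by +3.7 kcal/mol for the trifluoromethyl member and by +5.3 kcal/mol for the 1,3-dioxolan-2-yl member between the gas phase and the conductor-like model of acetonitrile; the 1,3-dioxolan-2-yl member's barrier less the trifluoromethyl member's makes a gap of +4.7 kcal/mol before the change and of +6.3 kcal/mol after, a move of 1.6 kcal/mol.

Over 202 counted pairs, made of 139 reactions of this class, a gap moves by 0.7 kcal/mol in the median where a barrier moves by 5.0 kcal/mol (sizes alone), and by 1.6 kcal/mol or less in eight pairs of ten; of the 139 pairs whose gap is called in the gas phase, the order in the conductor-like model of acetonitrile is the same in 125, the reverse in none and too close to call in 14; this pair is among those counted.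

Turning to a further pair of the class, the gap in the gas phase carries over to the conductor-like model of acetonitrile as it is, within 1.6 kcal/mol in eight cases of ten; a single barrier is another matter: its median move, 5.0 kcal/mol, is at least twice the gap's, 0.7 kcal/mol; these numbers leave aside how near the continuum model comes to the truth.

With 1.6 kcal/mol, the move of this pair's gap lies within the allowance of 1.6 kcal/mol; the trifluoromethyl member has the lower barrier in the gas phase and in the conductor-like model of acetonitrile alike: the order holds.

How often such an estimate holds was counted on some computed cases of the class; for further cases it may hold less often.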